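`CC[C@:9]([CH2:2]C)([O-:7])[C:4](C)=[O:5]`

C2-C4 has to form and C9-C2 has to break. I write that down and look at the structures. The step as drawn is `CC[C@:9]([CH2:2]C)([O-:7])[C:4](C)=[O:5]>>CC[C:9](=[O:7])[C@@:4](C)([CH2:2]C)[O-:5]`. The step drawn here, read from left to right, is an alpha-ketol rearrangement of an alkoxide, a carbon group passing from the carbinol carbon to the carbonyl carbon.

Now the left side. C9 carries O7, and O7 holds the negative charge. C9 also carries two ethyl groups. C2 is the methylene end of one of them. C9 is joined to C4 as well. C4 carries a methyl group and a double bond to O5. So C9 is the carbinol carbon and C4 is the carbonyl carbon.

Now the right side. C2 is bonded to C4, with its methyl group still attached. C4 also holds O5, and O5 holds the negative charge. C9 keeps the other ethyl group and its link to C4. O7-C9 rises to a double bond. C4-O5 drops to a single bond. O7 and O5 trade roles in the drawing: O7 ends as a carbonyl oxygen, O5 as the alkoxide oxygen. One ethyl group has changed carbon. The drawing tells me what changes. It gives me no heights and no positions on the path.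

Energies come next, so I fix the terms. Unless something else is named, an energy here is an electronic energy at B3LYP-D3(BJ)/ma-def2-SVP (with p functions on hydrogen) in a conductor-like polarizable continuum model of water, and a barrier is counted from the minimum at the reactant end of the path; the geometries were optimised in that medium too. Bond orders are Wiberg bond orders in the IAO basis. Along the path the bonds change in one stage.

I take the path from the reactant end and I watch two bonds: C2-C4 and C9-C2. I commit to those two. 3% into the stretch of the path in which the bonds change, the electronic energy at B3LYP-D3(BJ)/ma-def2-SVP (with p functions on hydrogen) in a conductor-like polarizable continuum model of water stands at 7.2 kcal/mol above the minimum at the reactant end of the path; C2-C4 is 2.30 Å long (bond order 0.05), C9-C2 is 1.64 Å long (0.85).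

I keep C2 in view. Where does the transition state lie as C2 crosses from C9 to C4? The transition state comes at 47% of the stretch of the path in which the bonds change. How far have C2-C4 and C9-C2 come there between them? The two forming and breaking bonds have made 47% of their change in bond order at the transition state, on average: by that measure (under 40% early, over 60% late) it is central; where it lies on the way, in per cent of the stretch, is another measure.

How high is the transition state in which C2 is passing between C9 and C4? The calculation gives a barrier of 18.0 kcal/mol in electronic energy above the minimum at the reactant end of the path at B3LYP-D3(BJ)/ma-def2-SVP (with p functions on hydrogen) in a conductor-like polarizable continuum model of water. Beside that, the calculation has a barrier of 22.2 kcal/mol in electronic energy above the minimum at the reactant end of the path at ωB97M-V/def2-TZVP//B3LYP-D3(BJ)/ma-def2-SVP (with p functions on hydrogen) in a conductor-like polarizable continuum model of water.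

I return to C2-C4 and C9-C2 once more. 75% into the stretch of the path in which the bonds change, the electronic energy at B3LYP-D3(BJ)/ma-def2-SVP (with p functions on hydrogen) in a conductor-like polarizable continuum model of water stands at 11.7 kcal/mol above the minimum at the reactant end of the path; C2-C4 is 1.84 Å long (bond order 0.69), C9-C2 is 2.30 Å long (0.11). At 75% of that stretch the path is not yet at its end: the energy there lies 14.4 kcal/mol above the minimum at the product end of the path. The calculation finds a reaction energy of -2.7 kcal/mol in electronic energy between the minima at the two ends of the path at B3LYP-D3(BJ)/ma-def2-SVP (with p functions on hydrogen) in a conductor-like polarizable continuum model of water.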